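`C[C:2]1([OH:5])C(O)C[CH:4]1N`

The ring of four reacting atoms at the saddle point, C2, O5, H5 and C4, belongs to the step `C[C:2]1([OH:5])C(O)C[CH:4]1N>>C[C:2](C(O)C[CH2:4]N)=[O:5]`. What changes in this step is this: a carbon-hydrogen bond forms, a carbon-carbon bond breaks, a hydrogen-oxygen bond breaks and a carbon-oxygen single bond becomes a double bond; the class of this step holds steps that start from one molecule, taken from two public data sets and computed anew, that share one pattern of such changes with it. Of a structure only the changing bonds, and which of them have an atom in common, decide on membership; 10 non-hydrogen atoms is the largest member's size. The reactant is a substituted cyclobutane, and its four ring carbons are C2, C4, a methylene carbon and a carbon bearing a hydroxyl group. C2 is a tertiary carbon: beyond its two ring bonds it bears a methyl group and the hydroxyl group made up of O5 and H5. C4, its neighbour in the ring, bears an amino group and one hydrogen and is also joined to the methylene carbon. The other ring neighbour of C2 is the carbon with the second hydroxyl group, which links C2 to the methylene carbon. In this step O5-H5 breaks and C4-H5 forms, so H5 passes from oxygen to carbon. The ring bond C4-C2 breaks in the same step, and C2-O5 rises to a double bond. The product is an open chain with no carbon ring. New in it is a ketone at C2, which now bears O5 as its carbonyl oxygen, the methyl group and the hydroxyl-bearing carbon. C4 is now a methylene carbon at the end of the chain, carrying the amino group and the former H5. In this class one molecule passes through the saddle point; level, geometries and harmonic frequencies: B3LYP-D3(BJ)/def2-SVP; an ideal gas, 298.15 K, 1 atm; barriers count from the minimum at the reactant end of the path. A free energy of activation holds more than the electronic barrier: the changes in zero-point energy and thermal enthalpy, and the entropy change times minus the temperature. This step's barrier goes from 71.0 kcal/mol in electronic energy to 66.8 kcal/mol in free energy: by -4.2 kcal/mol. One molecule keeps its translation and nearly all its rotation: the entropy term alone comes to -0.3 kcal/mol. Counted over 191 of the class's steps, the correction has a median of -5.2 kcal/mol; the middle four fifths reach from -6.4 kcal/mol to -3.9 kcal/mol; the step told here lies inside that range. A margin of 1.3 kcal/mol around the electronic barrier less 5.2 kcal/mol took in at least four in five of these steps: keep it for a further step. Here: 71.0 kcal/mol less 5.2 kcal/mol leaves 65.8 kcal/mol, against 66.8 kcal/mol computed: 1.0 kcal/mol apart, inside the margin.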